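The bonds to be made and broken can be read from the labels of this reaction: `CC(=O)[C:10]1=[CH:13][CH2:12][CH2:11][CH:3]=[C:8]1C.N#C/[CH:4]=[CH:1]/C#N>>CC(=O)[c:10]1[cH:13][cH:12][cH:11][cH:3][c:8]1C.N#C[CH2:4][CH2:1]C#N`. As drawn, from left to right, this step is a transfer of two hydrogens from a dihydroarene to an alkene, drawn as one step. H12-C12 and C11-H11 are the two bonds that break, while H12-C4 and H11-C1 are the two that form. The dihydroarene `CC(=O)[C:10]1=[CH:13][CH2:12][CH2:11][CH:3]=[C:8]1C` is a six-membered carbon ring in which C12 and C11 are neighbouring methylene carbons. H12 is one of the two hydrogens on C12, and H11 is one of the two on C11. The remaining four ring atoms carry two carbon-carbon double bonds: C13, joined to C12, is doubly bonded to C10, and C3, joined to C11, is doubly bonded to C8. C10 and C8 are neighbours in the ring; C10 bears the acetyl group and C8 the methyl group. The alkene `N#C/[CH:4]=[CH:1]/C#N` has its double bond between C4 and C1, and each of these two carbons bears one hydrogen and one cyano group. In the products, C4-C1 drops to a single bond, and C4 and C1 are methylene carbons of `N#CCCC#N`, each still bearing its cyano group. The ring of `CC(=O)[c:10]1[cH:13][cH:12][cH:11][cH:3][c:8]1C` is new as a benzene ring, in which C12 and C11 each bear one hydrogen. Geometries from B3LYP-D3(BJ)/def2-SVP; on them electronic energies in the gas phase, barriers from the separated molecules. The barrier of this step: 29.6 kcal/mol at M06-2X/def2-TZVP; 31.0 kcal/mol at ωB97M-V/def2-TZVP; the move, +1.4 kcal/mol. Eight of ten of the 50 steps of its class computed alike show a move between +0.9 kcal/mol and +1.7 kcal/mol, with a median of +1.3 kcal/mol: this step lies inside that span. What carries over to a next step computed alike is the barrier at M06-2X/def2-TZVP plus the class's median, with an allowance of 0.4 kcal/mol, as an estimate of the barrier at ωB97M-V/def2-TZVP: for eight of ten or more of the counted steps the allowance was enough. This step's own barriers, 29.6 kcal/mol at M06-2X/def2-TZVP and 31.0 kcal/mol at ωB97M-V/def2-TZVP, differ by 1.4 kcal/mol; the sum comes to 30.9 kcal/mol with the median, 0.1 kcal/mol away: within the allowance. This step is not among the 50 steps counted.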